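`O=[C:2]=[CH:5]Br.FC[CH:3]=[O:4]>>O=[C:2]1[C@H:5](Br)[C@@H:3](CF)[O:4]1`

`O=[C:2]=[CH:5]F.FC[CH:3]=[O:4]>>O=[C:2]1[C@H:5](F)[C@@H:3](CF)[O:4]1`

Each of the two reactions drawn here, read from left to right, is a [2+2] cycloaddition of a ketene with a carbonyl compound to a beta-lactone.

The bromo member and the fluoro member differ at one place: the halogen on C5 is bromine in the bromo member and fluorine in the fluoro member. C5 is a reacting atom, the end of the ketene that bears this halogen and one hydrogen; it is doubly bonded to C2, which in turn is doubly bonded to the ketene oxygen. The partner in both members is fluoroacetaldehyde, whose carbonyl carbon C3 is doubly bonded to O4 and bears a fluoromethyl group. Two bonds form in each reaction: C5-C3 and C2-O4. No bond breaks as drawn. C5-C2 drops to a single bond, and C3-O4 drops to a single bond. Each product has a four-membered ring of three carbons and one oxygen. In that ring, C5 keeps its halogen and C3 its fluoromethyl group.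

All barriers here are electronic energies in the gas phase; either member's barrier starts from the separated molecules; the geometries come from B3LYP-D3(BJ)/def2-SVP for both levels; a gap is called only where it is larger than 1.0 kcal/mol.

For the bromo member the barrier at B3LYP-D3(BJ)/def2-SVP is 15.1 kcal/mol, for the fluoro member it is 8.7 kcal/mol: the two lie 6.4 kcal/mol apart, and the fluoro member has the lower barrier.

At B3LYP-D3(BJ)/def2-TZVP, the bromo member has a barrier of 17.5 kcal/mol and the fluoro member one of 10.8 kcal/mol: the fluoro member has the lower barrier, by 6.7 kcal/mol.

From B3LYP-D3(BJ)/def2-SVP to B3LYP-D3(BJ)/def2-TZVP the bromo member's barrier moves by +2.4 kcal/mol and the fluoro member's by +2.1 kcal/mol; with its sign, as the fluoro member's barrier less the bromo member's, the gap reads -6.4 kcal/mol and then -6.7 kcal/mol: a move of 0.3 kcal/mol.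

For the 461 pairs counted in this class, which 357 reactions make up, a barrier's move has a median size of 2.8 kcal/mol, a gap's move one of 0.4 kcal/mol, and eight of ten gaps move by no more than 0.8 kcal/mol; 338 of the pairs have a gap that is called at B3LYP-D3(BJ)/def2-SVP: at B3LYP-D3(BJ)/def2-TZVP the order is kept in 323 of these, turned round in none and too close to call in 15; this pair is one of those counted.

Should a further pair of this class come up, the gap at B3LYP-D3(BJ)/def2-TZVP is usually found within 0.8 kcal/mol of the gap at B3LYP-D3(BJ)/def2-SVP; the barriers themselves move at least twice as far: 2.8 kcal/mol in the median against 0.4 kcal/mol; none of these numbers says how accurate either level is.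

For this pair the gap's move is 0.3 kcal/mol: within the 0.8 kcal/mol that covers eight cases of ten; the fluoro member has the lower barrier at B3LYP-D3(BJ)/def2-SVP and at B3LYP-D3(BJ)/def2-TZVP alike: the order holds.

How often such an estimate holds was counted on some computed cases of the class; for further cases it may hold less often.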